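`O=C(O)CCCOc1ccc2c([c:2]1[I:1])C(=O)N(C1CCCC1)C2=O.[Cu:4]<-1(<-[n]2ccccc2-c2[n]1cccc2)[N:3]1C(=O)CCC1`

I start with what sits beside Cu4, and I write out the whole step to see it. `O=C(O)CCCOc1ccc2c([c:2]1[I:1])C(=O)N(C1CCCC1)C2=O.[Cu:4]<-1(<-[n]2ccccc2-c2[n]1cccc2)[N:3]1C(=O)CCC1>>[Cu:4]<-1(<-[n]2ccccc2-c2cccc[n]12)([I:1])([N:3]1C(CCC1)=O)[c:2]1c(ccc2c1C(N(C1CCCC1)C2=O)=O)OCCCC(=O)O`. In the starting complex Cu4 holds bipyridine and a deprotonated pyrrolidinone. The two pyridine rings of the bipyridine hold the metal through both of their nitrogens, and the lactam ring holds it through N3. Now I turn to the partner. It is an aryl iodide, with I1 on C2 of a benzene ring. On the neighbouring ring carbon sits an ether oxygen that carries a butanoic acid chain. The benzene ring is also part of a phthalimide, and the imide nitrogen bears a cyclopentyl ring. Both geometries and energies were produced by the neural network potential OrbMol v2. What kind of step do I have here? What happens here is the cleavage of an aryl-halogen bond at a neutral copper complex, an oxidative addition. Which atoms move? As the drawing has it, Cu4-C2 and Cu4-I1 form, and C2-I1 breaks. Do the two molecules begin as one unit? At the start the two drawn molecules make up a single complex. Does the iodide begin on the metal? At the start the aryl halide lies beside the complex and is not bound to Cu4, so the barrier holds its whole approach. Which spin state do I carry along the path? The complex was taken as a singlet at all three points. Now I follow the shape. How far does the breaking bond stretch? C2-I1 runs from 2.08 Å through 2.39 Å at the transition state to 3.01 Å. How far apart do the metal and the aryl carbon stand? Cu4-C2 is 2.06 Å at the saddle and 1.89 Å in the second minimum. And where does the iodine settle? At the transition state Cu4-I1 is 2.54 Å, in the second minimum 2.50 Å. What angle opens between the new bonds at the metal? At the transition state the angle C2-Cu4-I1 is 62°, in the second minimum 86°. Where does the lactam nitrogen stand relative to the aryl carbon? At the saddle point the angle N3-Cu4-C2 is 88°, in the second minimum 83°. What happens to its own bond to the metal? Cu4-N3 moves from 1.98 Å at the transition state to 1.90 Å in the second minimum. Now I turn to the energies. OrbMol v2 approximates ωB97M-V/def2-TZVPD; a small network taught at that level on like steps corrected the electronic energies. Zero-point energy is left out of the electronic energies. Gas-phase electronic energy is meant, counted from the first minimum. The path passes through a saddle point 18.6 kcal/mol above the start. The start is one located arrangement of the partners, in one conformer, which need not be the lowest. The end lies 14.5 kcal/mol above the start. Copper holds one nitrogen of the chelating ligand only loosely at the end of this step.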